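Which groups sit on the reacting atoms of `C[N-:6][N+:2]#[C:5]c1ccc(F)cc1.COC[C:1]#[CH:7]>>COC[c:1]1[c:5](-c2ccc(F)cc2)[n:2][n:6](C)[cH:7]1`? C5 carries the fluorophenyl group and N6 a methyl group; C1 carries the methoxymethyl group and C7 a hydrogen. As drawn, from left to right, this step is a 1,3-dipolar cycloaddition of a nitrile imine to an alkyne. The drawing requires that C5-C1 forms and N6-C7 forms, and the transition state has a ring of five atoms: C1, C5, N2, N6 and C7.

What should such a pairing cost? The forecaster judged that C5 meeting C1 was the electronically less natural pairing. It reasoned that the methoxymethyl group would add a penalty at C1. The forecaster thought that a high-energy dipole would keep the barrier down. And what should the step release? The forecaster reasoned that formation of the ring would dominate the reaction energy. From the structures one would expect two pi bonds to give way to two sigma bonds.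

How high is the saddle point, and measured how? Unless something else is named, barriers are counted from the separated molecules and given in electronic energy, in the gas phase, at ωB97M-V/def2-TZVP//B3LYP-D3(BJ)/def2-SVP. The climb comes out as a 6.1 kcal/mol barrier in electronic energy above the separated molecules at ωB97M-V/def2-TZVP//B3LYP-D3(BJ)/def2-SVP in the gas phase. The blind forecast of 14.0 kcal/mol for the barrier in electronic energy above the separated molecules at ωB97M-V/def2-TZVP//B3LYP-D3(BJ)/def2-SVP in the gas phase turned out 7.9 kcal/mol too high.

Does zero-point motion change the answer? The same saddle point stands at a 6.9 kcal/mol barrier in electronic energy with zero-point energy above the separated molecules at ωB97M-V/def2-TZVP//B3LYP-D3(BJ)/def2-SVP in the gas phase. At B3LYP-D3(BJ)/def2-SVP in the gas phase, electronic energy with zero-point energy in place of electronic energy moves the barrier, counted from the separated molecules, by 0.8 kcal/mol: the two values count as about the same. What about heat content? Next comes a 6.6 kcal/mol barrier in enthalpy above the separated molecules at ωB97M-V/def2-TZVP//B3LYP-D3(BJ)/def2-SVP in the gas phase. At B3LYP-D3(BJ)/def2-SVP in the gas phase, enthalpy in place of electronic energy moves the barrier, counted from the separated molecules, by 0.5 kcal/mol: the two values count as about the same.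

And what does free energy do to the number? The harmonic treatment yields a 19.4 kcal/mol barrier in free energy (harmonic, 1 atm) above the separated molecules at ωB97M-V/def2-TZVP//B3LYP-D3(BJ)/def2-SVP in the gas phase. At B3LYP-D3(BJ)/def2-SVP in the gas phase, free energy (harmonic, 1 atm) in place of electronic energy raises the barrier, counted from the separated molecules, by 13.3 kcal/mol. Can the low modes be trusted as harmonic ones? Their separate treatment brings a 20.3 kcal/mol barrier in free energy (low modes after Grimme, 1 atm) above the separated molecules at ωB97M-V/def2-TZVP//B3LYP-D3(BJ)/def2-SVP in the gas phase. At B3LYP-D3(BJ)/def2-SVP in the gas phase, free energy (low modes after Grimme, 1 atm) in place of electronic energy raises the barrier, counted from the separated molecules, by 14.2 kcal/mol.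

One question remains: to what reference does a free energy refer? A standard state names that reference, and a dissolved species is referred to a fixed concentration in place of a fixed gas pressure. On that footing the harmonic treatment yields a 17.5 kcal/mol barrier in free energy (harmonic, 1 M) above the separated molecules at ωB97M-V/def2-TZVP//B3LYP-D3(BJ)/def2-SVP in the gas phase. The low-mode treatment brings an 18.4 kcal/mol barrier in free energy (low modes after Grimme, 1 M) above the separated molecules at ωB97M-V/def2-TZVP//B3LYP-D3(BJ)/def2-SVP in the gas phase.

Where does the step lead? The path ends with a reaction energy of -110.7 kcal/mol in electronic energy between the minima at the two ends of the path at ωB97M-V/def2-TZVP//B3LYP-D3(BJ)/def2-SVP in the gas phase. The geometry level gives a reaction energy of -107.8 kcal/mol in electronic energy between the minima at the two ends of the path at B3LYP-D3(BJ)/def2-SVP in the gas phase. The separate molecules give a reaction energy of -115.8 kcal/mol in electronic energy between the separate, relaxed molecules of the two sides at ωB97M-V/def2-TZVP//B3LYP-D3(BJ)/def2-SVP in the gas phase. The blind forecast of -78.0 kcal/mol for the reaction energy in electronic energy between the separate, relaxed molecules of the two sides at ωB97M-V/def2-TZVP//B3LYP-D3(BJ)/def2-SVP in the gas phase turned out 37.8 kcal/mol too high.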